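`O=[S@:6](c1ccncc1)[O:7][CH2:4][C:2]#[CH:1]`

In the reactant, S6 carries a doubly bonded oxygen, a pyridine ring attached through the ring carbon opposite the nitrogen, and the singly bonded O7; S6 is drawn as a stereocentre. O7 links S6 to the methylene carbon C4. C4 is joined to the alkyne carbon C2, whose triple bond runs to the terminal carbon C1, which bears one hydrogen. The reaction as drawn is `O=[S@:6](c1ccncc1)[O:7][CH2:4][C:2]#[CH:1]>>O=[S:6](c1ccncc1)([CH:1]=[C:2]=[CH2:4])=[O:7]`. As drawn, from left to right, this step is a [2,3] rearrangement of a propargyl sulfinate to an allenyl sulfone. The bond C4-O7 breaks, and the new bond C1-S6 forms between sulfur and the terminal alkyne carbon. At the saddle point, the reacting atoms S6, O7, C4, C2 and C1 form a ring of five atoms. In the product, O7-S6 has become a double bond, and S6 bears two doubly bonded oxygens and C1 and is no longer a stereocentre. The triple bond C1-C2 has become a double bond, and C2-C4 rises to a double bond. C1 now bears sulfur and one hydrogen, and C4 is a terminal methylene carbon of the allene chain. Counted from the reactant at its lowest located minimum: electronic energies, gas phase, geometries from B3LYP-D3(BJ)/def2-SVP throughout. 32.9 kcal/mol at B3LYP-D3(BJ)/def2-SVP, 28.2 kcal/mol at ωB97M-V/def2-TZVP: this step's barrier moves by -4.7 kcal/mol between the two. The median move among 85 steps of its class computed alike is -4.6 kcal/mol; the middle eight tenths reach from -6.4 kcal/mol to +0.5 kcal/mol: this step lies inside that span. The allowance is larger than the size of the class's median move, -4.6 kcal/mol, and carries more weight; take the barrier at B3LYP-D3(BJ)/def2-SVP of a next step computed alike and add the median of its class; the barrier at ωB97M-V/def2-TZVP should lie within 5.1 kcal/mol of that: no fewer than eight of ten counted steps lay within the allowance. If nothing is added, this step's barrier at B3LYP-D3(BJ)/def2-SVP is 4.7 kcal/mol off the one at ωB97M-V/def2-TZVP; once the median is added the distance is 0.1 kcal/mol (the sum: 28.3 kcal/mol): within the allowance. This step is one of the 85 steps counted.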